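I read the drawing first: `CO[C:2]1=[C:4](OC)[C@H:5](C2CC2)[C:3]1=O>>CO[C:2](/[C:4](OC)=[CH:5]/C1CC1)=[C:3]=O`. C2 and C4 are joined by the ring double bond, and each carries a methoxy group. C5 carries a cyclopropyl group and one hydrogen. C3 is the carbonyl carbon, bonded to C2 and to C5. The ring of the reactant holds four carbons. On the right side that ring is open, and C3 stands between C2 and the oxygen with a double bond to each. C3-C5 breaks. C3-C2 rises to a double bond. C4-C5 rises to a double bond. C2-C4 drops to a single bond.

As drawn, from left to right, this step is an electrocyclic ring opening of a cyclobutenone to a vinylketene.

Now my questions. How high is the barrier of this step? Which number do I mean by that word, when one saddle point can be quoted in several kinds of energy? What do other methods on the same geometries give, and what does a continuum medium do?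

I fix the ground before any energy. The setting, unless another is named: electronic energy, ωB97M-V/def2-TZVP//B3LYP-D3(BJ)/def2-SVP, the gas phase, with a barrier measured from the reactant at its lowest located minimum. In the calculation, the saddle point stands at a barrier that comes to 30.5 kcal/mol in electronic energy above the reactant at its lowest located minimum at ωB97M-V/def2-TZVP//B3LYP-D3(BJ)/def2-SVP in the gas phase.

Now I hold the structures and swap only the kind of energy. Zero-point energy comes in first, with a barrier that comes to 28.8 kcal/mol in electronic energy with zero-point energy above the reactant at its lowest located minimum at ωB97M-V/def2-TZVP//B3LYP-D3(BJ)/def2-SVP in the gas phase. Enthalpy is next, at a barrier that comes to 28.8 kcal/mol in enthalpy above the reactant at its lowest located minimum at ωB97M-V/def2-TZVP//B3LYP-D3(BJ)/def2-SVP in the gas phase. The free energy of activation is the free-energy gap between the transition state and the reactant, at a stated temperature and standard state. Free energy enters as a barrier that comes to 29.0 kcal/mol in free energy (harmonic, 1 atm) above the reactant at its lowest located minimum at ωB97M-V/def2-TZVP//B3LYP-D3(BJ)/def2-SVP in the gas phase. Handling the low modes, I have a barrier that comes to 28.9 kcal/mol in free energy (low modes after Grimme, 1 atm) above the reactant at its lowest located minimum at ωB97M-V/def2-TZVP//B3LYP-D3(BJ)/def2-SVP in the gas phase. Now the other standard state: the harmonic form stands at a barrier that comes to 29.0 kcal/mol in free energy (harmonic, 1 M) above the reactant at its lowest located minimum at ωB97M-V/def2-TZVP//B3LYP-D3(BJ)/def2-SVP in the gas phase. The low-mode form stands at a barrier that comes to 28.9 kcal/mol in free energy (low modes after Grimme, 1 M) above the reactant at its lowest located minimum at ωB97M-V/def2-TZVP//B3LYP-D3(BJ)/def2-SVP in the gas phase.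

The same ladder exists on the geometry's own method. The barrier, counted from the reactant at its lowest located minimum, falls by 1.7 kcal/mol when electronic energy with zero-point energy takes the place of electronic energy at B3LYP-D3(BJ)/def2-SVP in the gas phase. The barrier, counted from the reactant at its lowest located minimum, falls by 1.7 kcal/mol when enthalpy takes the place of electronic energy at B3LYP-D3(BJ)/def2-SVP in the gas phase. The barrier, counted from the reactant at its lowest located minimum, falls by 1.5 kcal/mol when free energy (harmonic, 1 atm) takes the place of electronic energy at B3LYP-D3(BJ)/def2-SVP in the gas phase.

Now I keep the geometries and swap the method. Level after level on the same structures (the saddle point and the minima on both sides, from B3LYP-D3(BJ)/def2-SVP), the barrier in electronic energy above the reactant at its lowest located minimum in the gas phase reads 26.2 kcal/mol at B3LYP-D3(BJ)/def2-SVP, 30.2 kcal/mol at M06-2X/6-311+G(d,p), 31.4 kcal/mol at ωB97X-D/6-311+G(d,p), 30.9 kcal/mol at ωB97X-D/def2-TZVP and 30.5 kcal/mol at ωB97M-V/def2-TZVP. Each method I now set against the geometry's own. Set against B3LYP-D3(BJ)/def2-SVP, M06-2X/6-311+G(d,p)//B3LYP-D3(BJ)/def2-SVP raises the barrier, counted from the reactant at its lowest located minimum, by 4.0 kcal/mol; both barriers are in electronic energy in the gas phase. Set against B3LYP-D3(BJ)/def2-SVP, ωB97X-D/6-311+G(d,p)//B3LYP-D3(BJ)/def2-SVP raises the barrier, counted from the reactant at its lowest located minimum, by 5.2 kcal/mol; both barriers are in electronic energy in the gas phase. Set against B3LYP-D3(BJ)/def2-SVP, ωB97X-D/def2-TZVP//B3LYP-D3(BJ)/def2-SVP raises the barrier, counted from the reactant at its lowest located minimum, by 4.7 kcal/mol; both barriers are in electronic energy in the gas phase.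

Last comes the medium. At B3LYP-D3(BJ)/def2-SVP, in electronic energy, a conductor-like polarizable continuum model of acetonitrile in place of the gas phase moves the barrier, counted from the reactant at its lowest located minimum, by 0.5 kcal/mol: the two values count as about the same. At B3LYP-D3(BJ)/def2-SVP, in electronic energy, the SMD (solvation model based on density) continuum model of acetonitrile in place of the gas phase moves the barrier, counted from the reactant at its lowest located minimum, by 0.7 kcal/mol: the two values count as about the same. At B3LYP-D3(BJ)/def2-SVP, in electronic energy, a conductor-like polarizable continuum model of toluene in place of the gas phase moves the barrier, counted from the reactant at its lowest located minimum, by 0.3 kcal/mol: the two values count as about the same. At B3LYP-D3(BJ)/def2-SVP, in electronic energy, the SMD (solvation model based on density) continuum model of toluene in place of the gas phase moves the barrier, counted from the reactant at its lowest located minimum, by 0.6 kcal/mol: the two values count as about the same.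

Where does the step lead? The step has a reaction energy of 16.1 kcal/mol in electronic energy between the minima at the two ends of the path at B3LYP-D3(BJ)/def2-SVP in the gas phase. It carries a reaction energy of 18.6 kcal/mol in electronic energy between the minima at the two ends of the path at ωB97M-V/def2-TZVP//B3LYP-D3(BJ)/def2-SVP in the gas phase.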